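`C[c:9]1[n:1][n:3](-c2c(F)c(F)c(F)c(F)c2F)[c:7](=O)[o:2]1`

A methyl group sits on C9, a pentafluorophenyl group sits on N3, and C7 carries a carbonyl oxygen outside the ring: `C[c:9]1[n:1][n:3](-c2c(F)c(F)c(F)c(F)c2F)[c:7](=O)[o:2]1>>C[C:9]#[N+:1][N-:3]c1c(F)c(F)c(F)c(F)c1F.O=[C:7]=[O:2]`.

The step drawn here, read from left to right, is a loss of carbon dioxide from a 1,3,4-oxadiazol-2(3H)-one to a nitrile imine.

The reactant `C[c:9]1[n:1][n:3](-c2c(F)c(F)c(F)c(F)c2F)[c:7](=O)[o:2]1` is a ring of five atoms that runs C9, N1, N3, C7, O2 and back to C9. The two nitrogens stand next to each other in this ring. N1 bears no substituent, and N3 bears the aryl group. O2 is the ring oxygen: it is bonded to C7 and to C9 and carries no group of its own. C7 is the carbonyl carbon, with N3, O2 and the unlabelled oxygen as its neighbours. C9 has O2, N1 and the methyl carbon as its neighbours. The five fluorines stand on the benzene ring, one on each carbon that does not bear N3, and none of them is on an atom of the labelled ring.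

Two bonds break, and both are ring bonds: C9-O2 and N3-C7. With these two cut, the ring falls into two fragments, and one molecule gives two. One fragment holds C7, O2 and the carbonyl oxygen. The other holds C9, N1 and N3 with their groups, and the bond between the two nitrogens stays intact in it. C7-O2 rises to a double bond, which gives `O=[C:7]=[O:2]`, carbon dioxide, with C7 between two doubly bonded oxygens. The other fragment is the open chain `C[C:9]#[N+:1][N-:3]c1c(F)c(F)c(F)c(F)c1F`. What is new in it is the triple bond C9-N1, with a formal positive charge on N1 and a formal negative charge on N3. C9 now bears the methyl group and N1, and N3 bears N1 and the aryl group.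

In this class one molecule passes through the saddle point; level, geometries and harmonic frequencies: B3LYP-D3(BJ)/def2-SVP; an ideal gas, 298.15 K, 1 atm; barriers count from the reactant at its lowest located minimum.

A Gibbs free energy of activation adds to the electronic barrier the changes in zero-point energy, thermal enthalpy and, times minus the temperature, entropy.

The barrier goes from 50.9 kcal/mol in electronic energy to 46.2 kcal/mol in free energy: by -4.7 kcal/mol.

The entropy term alone comes to -2.1 kcal/mol: a single molecule keeps its translation and nearly all its rotation on the way to the saddle point.

83 reactions counted for the class: a median correction of -5.0 kcal/mol, four in five between -5.7 kcal/mol and -4.2 kcal/mol; here it lies inside that range.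

Among these reactions a correction of -5.0 kcal/mol brought the electronic barrier to the one in free energy, within a margin of 0.8 kcal/mol, in at least four cases in five.

Here: 50.9 kcal/mol less 5.0 kcal/mol leaves 45.9 kcal/mol, against 46.2 kcal/mol computed: 0.3 kcal/mol apart, inside the margin.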